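Student: If I know the median barrier of a class of reactions, can I simply use it for one reaction that belongs there?

Tutor: That is the question of how far a class's median can stand in for one of its members, and the way to treat it is to take one case and walk through it. Start with the drawings, with nothing else at hand. The reactant is `[H]/N=[C:4](/[CH:5]=[N:8]/C)[N:2](C)N` and the product is `C[N:8]([CH:5]=[C:4]=N)[N:2](C)N`. In the reactant, C4 carries three things: an imine nitrogen with its hydrogen, the carbon C5, and the nitrogen N2, which bears a methyl group and an amino group. C5 is drawn with a double bond to N8, and N8 bears a methyl group of its own. In the product, N2 has left C4 and sits on N8. So N2-N8 forms and N2-C4 breaks. The chain from N2 over C4 and C5 to N8 closes on itself as this happens, and the reacting atoms form a ring of four atoms at the transition state. As drawn, C4-C5 rises to a double bond and C5-N8 drops to a single bond.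

Now, what makes this reaction one of a class, and over what are the numbers of that class counted?

The class is defined by the bonds that form, break and change their bond order (N2-N8 forms, N2-C4 breaks, and C4-C5 and C5-N8 change their bond order), by one reactant molecule and by the RGD1 data set, computed anew at B3LYP-D3(BJ)/def2-SVP; nothing else is shared by rule. The numbers of the class are counted over 43 of the reactions of this class from the RGD1 data set that we have computed anew, each with a path of our own that joins its two ends.

Begin with geometry, and leave the energies for the end. How long is the new nitrogen-nitrogen contact at the saddle points? The collected structures show a median N2-N8 length of 1.81 Å at the transition states of the class, with a 90th-percentile N2-N8 length of 1.94 Å. For the bond that is given up there is a 90th-percentile N2-C4 length of 1.95 Å. What does that say for our own case, before its saddle point is looked at? For the forming bond, the class card's estimate of 1.81 Å for N2-N8 at the transition state, made without this reaction, came out 0.01 Å too short. For the breaking bond, the class card's estimate of 1.57 Å for N2-C4 at the transition state, made without this reaction, came out exactly right. The optimised saddle point itself has N2-N8 at 1.82 Å and N2-C4 at 1.57 Å at the transition state. Lengths of two different kinds of bond do not tell you directly which change has come further, and for that you turn to bond orders; the bond orders are of Wiberg's kind, in the IAO basis, at B3LYP-D3(BJ)/def2-SVP. By that measure, N2-N8 is further along than N2-C4 at the transition state, and along the path the transition state is central.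

Now the energies, and a convention before them: energies are given in electronic energy at ωB97M-V/def2-TZVP//B3LYP-D3(BJ)/def2-SVP in the gas phase, unless something else is named, and a barrier is counted from the minimum at the reactant end of the path. The anchor is a median barrier of the class of 86.4 kcal/mol in electronic energy above the minimum at the reactant end of the path. Toward the bottom of the spread stands a 10th-percentile barrier of the class of 71.1 kcal/mol. How does that translate into a number for our reaction? In the test, the class card's estimate of 86.5 kcal/mol for the barrier in electronic energy above the minimum at the reactant end of the path at ωB97M-V/def2-TZVP//B3LYP-D3(BJ)/def2-SVP in the gas phase, made without this reaction, came out 0.7 kcal/mol too high. How good is such a stand-in across the reactions counted? The check gives a mean absolute error of 9.7 kcal/mol for the card's own estimate of the barrier in electronic energy (the median of the other members), each member left out in turn, and for 28% of the members the left-out estimate lies within two kcal/mol of the calculated barrier. Keep in mind that the estimate is a statistic borrowed from neighbours. For the reaction itself, the calculation finds an 85.8 kcal/mol barrier in electronic energy above the minimum at the reactant end of the path at ωB97M-V/def2-TZVP//B3LYP-D3(BJ)/def2-SVP in the gas phase. The two ends of the path are separated by a reaction energy of 38.7 kcal/mol in electronic energy between the minima at the two ends of the path at ωB97M-V/def2-TZVP//B3LYP-D3(BJ)/def2-SVP in the gas phase.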